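`O=[C:3]1[CH2:4][C@:7](c2ccccc2)(c2ccccc2Cl)[O:9]1>>O=[C:3]=[O:9].Clc1ccccc1[C:7](c1ccccc1)=[CH2:4]`

`O=[C:3]1[CH2:4][C@@:7](c2ccccc2)(c2ccc(Br)cc2)[O:9]1>>O=[C:3]=[O:9].Brc1ccc([C:7](c2ccccc2)=[CH2:4])cc1`

As drawn, from left to right, either reaction is a loss of carbon dioxide from a beta-lactone ([2+2] cycloreversion to an alkene).

Common to the 2-chlorophenyl member and the 4-bromophenyl member is the core that reacts. Each reactant holds a four-membered lactone ring. The ring runs from the carbonyl carbon C3 through the methylene carbon C4 to the carbon C7, then through the ring oxygen O9 back to C3. C7 carries two aryl rings, and one of them is an unsubstituted phenyl ring in each reactant. Two ring bonds break in each reaction, C4-C3 and C7-O9, and no bond forms between atoms that were apart. C4-C7 rises to a double bond, and O9-C3 rises to a double bond as well.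

The one change lies in the second aryl ring on C7. In the 2-chlorophenyl member this ring carries chlorine on the ring carbon next to the one bonded to C7. In the 4-bromophenyl member it carries bromine on the ring carbon opposite the one bonded to C7. The changed group is attached directly to C7, a reacting atom at which a ring bond breaks, and the halogen stands on the aryl ring, outside the lactone ring.

One product is carbon dioxide, built from C3, O9 and the carbonyl oxygen. The other is an alkene with a methylene end at C4 and both aryl rings on C7, and it keeps the chlorine in the 2-chlorophenyl member and the bromine in the 4-bromophenyl member.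

Which barrier is the lower is said only for gaps over 1.0 kcal/mol; the numbers compared are electronic energies in the gas phase; the geometries come from B3LYP-D3(BJ)/def2-SVP for both levels; a barrier means, for both members, the height above the reactant at its lowest located minimum. At B3LYP-D3(BJ)/def2-SVP one finds a barrier of 30.9 kcal/mol for the 2-chlorophenyl member and of 27.2 kcal/mol for the 4-bromophenyl member; the 4-bromophenyl member's is the lower by 3.7 kcal/mol. At ωB97M-V/def2-TZVP the calculation gives 38.3 kcal/mol for the 2-chlorophenyl member and 34.8 kcal/mol for the 4-bromophenyl member: the two lie 3.5 kcal/mol apart, and the 4-bromophenyl member has the lower barrier. Going from B3LYP-D3(BJ)/def2-SVP to ωB97M-V/def2-TZVP, the barrier of the 2-chlorophenyl member moves by +7.4 kcal/mol, that of the 4-bromophenyl member by +7.6 kcal/mol; with its sign, as the 4-bromophenyl member's barrier less the 2-chlorophenyl member's, the gap reads -3.7 kcal/mol and then -3.5 kcal/mol: a move of 0.2 kcal/mol. With 196 pairs of 106 reactions of this class counted, by size, the median move is 6.1 kcal/mol for a barrier and 0.8 kcal/mol for a gap, and eight gaps of ten move by 2.0 kcal/mol or less; the order that is called at B3LYP-D3(BJ)/def2-SVP, in 151 pairs, stands at ωB97M-V/def2-TZVP in 119, is turned round in 4 and is too close to call in 28; this pair is one of those counted. With a further pair of the class in view, the gap at B3LYP-D3(BJ)/def2-SVP carries over to ωB97M-V/def2-TZVP as it is, within 2.0 kcal/mol in eight cases of ten; a barrier by itself moves by 6.1 kcal/mol in the median, at least twice as far as a gap (0.8 kcal/mol); how true either level is lies outside these numbers. This pair's gap moves by 0.2 kcal/mol, within the 2.0 kcal/mol that eight of ten keep; the order of the two holds, with the 4-bromophenyl member the lower at B3LYP-D3(BJ)/def2-SVP as at ωB97M-V/def2-TZVP.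

How often such an estimate holds was counted on some computed cases of the class; for further cases it may hold less often.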